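Two bonds must form in `C[C:4](=[O:9])[C:3](C(F)F)=[C:6]=[O:2].C[CH:5]=[O:10]>>C[C:4]1=[C:3](C(F)F)[C:6](=[O:2])[O:10][C@H:5](C)[O:9]1`: O9-C5 and C6-O10. C5-O10 drops to a single bond. O9-C4 drops to a single bond, C3-C6 drops to a single bond, and C4-C3 rises to a double bond. C3 carries the difluoromethyl group, and C4 carries a methyl group. The product holds a six-membered ring. The step drawn here, read from left to right, is a [4+2] cycloaddition of an alpha-oxoketene with a carbonyl compound to a 1,3-dioxin-4-one.

How high is the saddle point between these two ends, and which number does the phrase "the barrier" stand for? The level is ωB97M-V/def2-TZVP//B3LYP-D3(BJ)/def2-SVP in the gas phase and the energies are given in electronic energy, unless something else is named; a barrier is counted from the separated molecules. For this step the calculation arrives at a barrier in electronic energy above the separated molecules at ωB97M-V/def2-TZVP//B3LYP-D3(BJ)/def2-SVP in the gas phase that comes to 2.9 kcal/mol.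

What happens to that figure when the vibrations enter? With zero-point energy, the step has a barrier in electronic energy with zero-point energy above the separated molecules at ωB97M-V/def2-TZVP//B3LYP-D3(BJ)/def2-SVP in the gas phase that comes to 4.7 kcal/mol. Enthalpy is the next kind, and the step shows a barrier in enthalpy above the separated molecules at ωB97M-V/def2-TZVP//B3LYP-D3(BJ)/def2-SVP in the gas phase that comes to 3.9 kcal/mol.

Where does free energy place the same saddle point? The harmonic treatment brings a barrier in free energy (harmonic, 1 atm) above the separated molecules at ωB97M-V/def2-TZVP//B3LYP-D3(BJ)/def2-SVP in the gas phase that comes to 19.5 kcal/mol.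

And the soft vibrations? The treatment of low modes after Grimme gives each vibration an entropy between that of a harmonic oscillator and that of a free rotor, closer to the rotor the softer the vibration, while zero-point energy and enthalpy stay harmonic. This treatment brings a barrier in free energy (low modes after Grimme, 1 atm) above the separated molecules at ωB97M-V/def2-TZVP//B3LYP-D3(BJ)/def2-SVP in the gas phase that comes to 18.7 kcal/mol.

What does the standard state do? The harmonic treatment now comes out as a barrier in free energy (harmonic, 1 M) above the separated molecules at ωB97M-V/def2-TZVP//B3LYP-D3(BJ)/def2-SVP in the gas phase that comes to 17.6 kcal/mol. With the low modes after Grimme, the step has a barrier in free energy (low modes after Grimme, 1 M) above the separated molecules at ωB97M-V/def2-TZVP//B3LYP-D3(BJ)/def2-SVP in the gas phase that comes to 16.8 kcal/mol.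

From where is the climb counted? The two partners also form a complex, and that complex is a starting point of its own. From there the step has a barrier in electronic energy above the complex of the two partners at ωB97M-V/def2-TZVP//B3LYP-D3(BJ)/def2-SVP in the gas phase that comes to 8.4 kcal/mol. The same complex gives a barrier in free energy (harmonic, 1 atm) above the complex of the two partners at ωB97M-V/def2-TZVP//B3LYP-D3(BJ)/def2-SVP in the gas phase that comes to 11.5 kcal/mol. Counted from the complex of the two partners the barrier in electronic energy at B3LYP-D3(BJ)/def2-SVP in the gas phase is 6.8 kcal/mol higher than counted from the separated molecules. The depth of the complex is no sharp number here: in a double-zeta basis close partners borrow each other's basis functions, and that lowers both the complex and the transition state by a few kcal/mol against the separated molecules.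

Where does the step lead? The step has a reaction energy of -29.8 kcal/mol in electronic energy between the minima at the two ends of the path at ωB97M-V/def2-TZVP//B3LYP-D3(BJ)/def2-SVP in the gas phase. The path shows a reaction energy of -29.7 kcal/mol in electronic energy between the minima at the two ends of the path at B3LYP-D3(BJ)/def2-SVP in the gas phase.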